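Start with the ring of six reacting atoms, and read them off the reactant, `CO[C:6](=[CH2:7])[O:5][CH2:3][C:8](c1ccncc1)=[CH2:4]`. Follow the labels round: C7, C6, O5, C3, C8, C4. C7 is a methylene end, joined by a double bond to C6. C6 also carries the methoxy group and O5. O5 is bonded to C3, a methylene carbon, and C3 is bonded to C8. C8 bears the pyridine ring and a double bond to C4, the second methylene end. What closes the ring? You can see that C7 and C4 stand at the two ends of this chain, and nothing joins them yet.

Now the reaction as drawn: `CO[C:6](=[CH2:7])[O:5][CH2:3][C:8](c1ccncc1)=[CH2:4]>>CO[C:6]([CH2:7][CH2:4][C:8](c1ccncc1)=[CH2:3])=[O:5]`. What changes? One bond forms, C7-C4, and one breaks, O5-C3. Around them the drawing shifts the double bonds: C7-C6 drops to a single bond, C8-C4 drops to a single bond, C6-O5 rises to a double bond, and C3-C8 rises to a double bond. The structure you end with is `[CH2:3]=[C:8]([CH2:4][CH2:7][C:6](=[O:5])OC)c1ccncc1`: a methyl ester on a chain of two methylene groups, and at the other end of the chain a carbon with the pyridine ring and a methylene end, C3.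

So where is the fork? The bonds give you none: both paths make and break the same bonds, from the same reactant to the same product. They go by shape. At the saddle point of one path, the six atoms lie roughly as in the boat form of cyclohexane; at the saddle point of the other, roughly as in its chair form. Call them the boat path and the chair path. How high is the barrier on each? Which of the two has the smaller one? And do the two transition states differ in anything you can put a number on?

Take the energies now. Unless something else is named, barriers are counted from the reactant at its lowest located minimum and given in electronic energy, in the gas phase, at ωB97M-V/def2-TZVP//B3LYP-D3(BJ)/def2-SVP. What does each path show, then? In the calculation, going from the boat path to the chair path lowers the barrier in electronic energy above the reactant at its lowest located minimum at ωB97M-V/def2-TZVP//B3LYP-D3(BJ)/def2-SVP in the gas phase by 2.0 kcal/mol, from 25.9 kcal/mol to 23.9 kcal/mol. Between the two, the chair path is favoured over the boat path, of the paths computed. And the energy of the whole reaction? The reaction energy in electronic energy between the reactant and the product, each at its lowest located minimum at ωB97M-V/def2-TZVP//B3LYP-D3(BJ)/def2-SVP in the gas phase on the boat path, -37.2 kcal/mol, and that on the chair path, -37.2 kcal/mol, are about the same.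

Now go inside the transition states. Before you do, fix the terms: bond orders are Wiberg bond orders in the IAO basis and charges are IAO charges, at B3LYP-D3(BJ)/def2-SVP. Where does the saddle point stand along each path? The transition state is early in both paths. How do the two compare in bond changes and charges? The two paths are about the same in the share of its change in bond order that C7-C4 has made, the share of its change in bond order that O5-C3 has made, the charge on O5, the charge on C3 and the charge on C4, all at the transition state.

Now one more atom: C7, the methylene end that goes into the new bond to C4. Does its charge differ between boat and chair? The charge on C7 at the chair transition state, -0.35 e, is more positive than that at the boat transition state, -0.38 e.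

Finally, take the barriers at the geometry's own level: the barrier in electronic energy above the reactant at its lowest located minimum at B3LYP-D3(BJ)/def2-SVP in the gas phase on the boat path, 21.3 kcal/mol, and that on the chair path, 20.5 kcal/mol, are about the same.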